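Take the structures as drawn: `CC[S-:1].CC[N+:7](C)(C)[CH3:2]>>CC[S:1][CH3:2].CC[N:7](C)C`. On the left, S1 carries an ethyl group and a formal negative charge. N7 carries a formal positive charge, an ethyl group, two methyl groups and the methyl carbon C2. C2 holds three hydrogens and N7. On the right both formal charges are gone: S1-C2 forms and C2-N7 breaks.

The step drawn here, read from left to right, is a bimolecular nucleophilic substitution at an onium salt by an anion.

How high is the climb from left to right? Before that can be answered, three things have to be known: which kind of energy is counted, from which zero, and at which level. Is one number enough, or does each choice bring its own?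

Here the level is ωB97M-V/def2-TZVP//B3LYP-D3(BJ)/ma-def2-SVP (with p functions on hydrogen) in a conductor-like polarizable continuum model of acetonitrile, energies are told in electronic energy and a barrier is measured from the separated molecules, save where something else is named; the geometries were optimised in that medium too. On that footing the calculation gives a 21.7 kcal/mol barrier at ωB97M-V/def2-TZVP//B3LYP-D3(BJ)/ma-def2-SVP (with p functions on hydrogen) in a conductor-like polarizable continuum model of acetonitrile, in electronic energy, above the separated molecules.

Does zero-point motion alter the answer? Counting it, the saddle point stands at a 19.6 kcal/mol barrier at ωB97M-V/def2-TZVP//B3LYP-D3(BJ)/ma-def2-SVP (with p functions on hydrogen) in a conductor-like polarizable continuum model of acetonitrile, in electronic energy with zero-point energy, above the separated molecules. And the thermal terms of enthalpy? Here the climb comes out as a 20.3 kcal/mol barrier at ωB97M-V/def2-TZVP//B3LYP-D3(BJ)/ma-def2-SVP (with p functions on hydrogen) in a conductor-like polarizable continuum model of acetonitrile, in enthalpy, above the separated molecules.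

The free energy of activation is the gap in free energy between the saddle point and the separated molecules, the quantity that enters a rate constant through an exponential. What does that quantity come to? In the harmonic treatment the calculation arrives at a 29.5 kcal/mol barrier at ωB97M-V/def2-TZVP//B3LYP-D3(BJ)/ma-def2-SVP (with p functions on hydrogen) in a conductor-like polarizable continuum model of acetonitrile, in free energy (harmonic, 1 atm), above the separated molecules. A sceptic asks next how the low modes are handled. Treated after Grimme, they bring a 30.7 kcal/mol barrier at ωB97M-V/def2-TZVP//B3LYP-D3(BJ)/ma-def2-SVP (with p functions on hydrogen) in a conductor-like polarizable continuum model of acetonitrile, in free energy (low modes after Grimme, 1 atm), above the separated molecules. The standard state is a further choice to check. The harmonic treatment at the other state yields a 27.6 kcal/mol barrier at ωB97M-V/def2-TZVP//B3LYP-D3(BJ)/ma-def2-SVP (with p functions on hydrogen) in a conductor-like polarizable continuum model of acetonitrile, in free energy (harmonic, 1 M), above the separated molecules. The low modes after Grimme at that state yield a 28.9 kcal/mol barrier at ωB97M-V/def2-TZVP//B3LYP-D3(BJ)/ma-def2-SVP (with p functions on hydrogen) in a conductor-like polarizable continuum model of acetonitrile, in free energy (low modes after Grimme, 1 M), above the separated molecules.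

Do other levels on the same geometries change the number? The barrier in electronic energy above the separated molecules in a conductor-like polarizable continuum model of acetonitrile, always with the saddle point and the minima on both sides as optimised at B3LYP-D3(BJ)/ma-def2-SVP (with p functions on hydrogen), comes to 19.0 kcal/mol at B3LYP-D3(BJ)/ma-def2-SVP (with p functions on hydrogen), 16.1 kcal/mol at B3LYP-D3(BJ)/def2-TZVP, 22.5 kcal/mol at M06-2X/def2-TZVP, 18.2 kcal/mol at PBE0-D3(BJ)/def2-TZVP and 21.7 kcal/mol at ωB97M-V/def2-TZVP.

Where does the step lead? The path ends with a reaction energy of -5.4 kcal/mol at B3LYP-D3(BJ)/ma-def2-SVP (with p functions on hydrogen) in a conductor-like polarizable continuum model of acetonitrile, in electronic energy, between the minima at the two ends of the path. The step closes on a reaction energy of -8.7 kcal/mol at ωB97M-V/def2-TZVP//B3LYP-D3(BJ)/ma-def2-SVP (with p functions on hydrogen) in a conductor-like polarizable continuum model of acetonitrile, in electronic energy, between the minima at the two ends of the path.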